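Both paths start from the same pair of molecules, the ketene `O=[C:2]=[C:6](Cl)Cl` and the alkyne `CCC[C:9]#[C:7]C(F)(F)F`. In the ketene, C2 is the carbonyl carbon and C6 carries the two chlorine atoms. In the alkyne, C7 carries the trifluoromethyl group and C9 carries the propyl group. In the names used below, the heavier-group carbon is C7 and the lighter-group carbon is C9.

Each path joins the two ketene carbons to the two alkyne carbons in the same step. Each product is a cyclobutenone: a four-membered ring that holds a ketone, a carbon bearing two chlorine atoms, and a carbon-carbon double bond. Two bonds form on each path. C6-C2 drops to a single bond, and the triple bond C7-C9 drops to a double bond. All of this is shared.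

The two ends of the alkyne differ, so two products can be drawn, and the fork lies in the pairing of the atoms. The heavier-group carbon to carbonyl carbon path, `O=[C:2]=[C:6](Cl)Cl.CCC[C:9]#[C:7]C(F)(F)F>>CCC[C:9]1=[C:7](C(F)(F)F)[C:2](=O)[C:6]1(Cl)Cl`, forms C2-C7 and C6-C9. The lighter-group carbon to carbonyl carbon path, `O=[C:2]=[C:6](Cl)Cl.CCC[C:9]#[C:7]C(F)(F)F>>CCC[C:9]1=[C:7](C(F)(F)F)[C:6](Cl)(Cl)[C:2]1=O`, forms C2-C9 and C6-C7. The two ring products differ in which alkene carbon carries the ketone.

Three matters are open at this stage. On each path, do the two new bonds come along at one pace, and if they do not, which of them has come further at the transition state? How high does each transition state stand? What distinguishes the two saddle points from each other?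

The distances come first, and with them the language of bond progress: the charges are IAO charges and the bond orders are of Wiberg's kind, in the IAO basis, at B3LYP-D3(BJ)/def2-SVP. For the pairing of C2 with C7, the optimised saddle point shows lengths of 2.93 Å for C6-C9 and 1.88 Å for C2-C7 at the transition state of the heavier-group carbon to carbonyl carbon path. On the question of progress, C2-C7 is further along than C6-C9 at the transition state of the heavier-group carbon to carbonyl carbon path. For the pairing of C2 with C9, the optimised structure has lengths of 2.77 Å for C6-C7 and 1.76 Å for C2-C9 at the transition state of the lighter-group carbon to carbonyl carbon path. Here too the question of progress has its answer: at the transition state of the lighter-group carbon to carbonyl carbon path, C6-C7 is less advanced than C2-C9.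

The heights of these two structures come next, and both are counted from one common reference. For all that comes below, energies are given in electronic energy at ωB97M-V/def2-TZVP//B3LYP-D3(BJ)/def2-SVP in the gas phase and a barrier is counted from the separated molecules, unless something else is named. Setting the two saddle points side by side, going from the heavier-group carbon to carbonyl carbon path to the lighter-group carbon to carbonyl carbon path raises the barrier in electronic energy above the separated molecules at ωB97M-V/def2-TZVP//B3LYP-D3(BJ)/def2-SVP in the gas phase by 7.1 kcal/mol, from 15.2 kcal/mol to 22.3 kcal/mol. With that gap in hand, the heavier-group carbon to carbonyl carbon path is favoured over the lighter-group carbon to carbonyl carbon path, of the paths computed.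

What, then, distinguishes the two transition states? One place to look is the ketene, whose two carbons each take up a new bond. At the carbon bearing the chlorine atoms, the charge on C6 at the transition state of the heavier-group carbon to carbonyl carbon path, -0.21 e, is more negative than that at the transition state of the lighter-group carbon to carbonyl carbon path, -0.18 e. At the carbonyl carbon, the charge on C2 at the transition state of the heavier-group carbon to carbonyl carbon path, 0.32 e, and that at the transition state of the lighter-group carbon to carbonyl carbon path, 0.31 e, are about the same.

The alkyne carbons are the next place to look. The saddle point for the pairing of C2 with C7 carries -0.10 e on C7 at the transition state of the heavier-group carbon to carbonyl carbon path and 0.14 e on C9. Its counterpart carries -0.02 e on C7 at the transition state of the lighter-group carbon to carbonyl carbon path and 0.06 e on C9.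

Where do the two saddle points lie between the starting molecules and the rings? In the calculation, the transition state is early in both paths.

The products themselves can be compared as well, each ring measured against the same pair of starting molecules. For the two rings, the reaction energy in electronic energy between the separate, relaxed molecules of the two sides at ωB97M-V/def2-TZVP//B3LYP-D3(BJ)/def2-SVP in the gas phase on the heavier-group carbon to carbonyl carbon path, -58.0 kcal/mol, is lower than that on the lighter-group carbon to carbonyl carbon path, -56.2 kcal/mol.

A further pair of barriers comes from the method behind the optimised structures, and the reader may set it beside the gap given above: the barrier in electronic energy above the separated molecules at B3LYP-D3(BJ)/def2-SVP in the gas phase on the lighter-group carbon to carbonyl carbon path, 14.8 kcal/mol, is higher than that on the heavier-group carbon to carbonyl carbon path, 8.6 kcal/mol.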